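`Br[C:7]#[N+:5][O-:1].c1cc([C:9]2=[CH:6]CCC2)co1`

Two bonds have to be made: C7-C6 and O1-C9. The step as drawn is `Br[C:7]#[N+:5][O-:1].c1cc([C:9]2=[CH:6]CCC2)co1>>Br[C:7]1=[N:5][O:1][C@:9]2(c3ccoc3)CCC[C@H:6]12`. The step drawn here, read from left to right, is a 1,3-dipolar cycloaddition of a nitrile oxide to an alkene.

I take the atoms one at a time. C7 carries the bromine and is triply bonded to N5. N5 carries the positive charge, O1 the negative one. N5 sits between C7 and O1, so the three form a chain. On the other partner, C6 and C9 share the double bond of a five-membered carbon ring. C9 carries the furan ring, joined through one of its ring carbons. C6 carries one hydrogen.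

Nothing breaks outright. C6-C9 drops to a single bond. C7-N5 goes from triple to double in the drawing. The two ends of the chain, C7 and O1, go to the two ends of the alkene, C6 and C9. C7, N5, O1, C9 and C6 then close a new five-membered ring. That ring shares C6-C9 with the old carbon ring, so the product is a fused bicycle with the furan ring at C9 and the bromine at C7.

I want the path itself now, so I fix my terms. What follows is electronic energy at B3LYP-D3(BJ)/def2-SVP in the gas phase, with each barrier counted from the complex of the two partners, wherever nothing else is named. The bond orders are of Wiberg's kind, in the IAO basis.

Where does the transition state lie? The transition state comes at 19% of the stretch of the path in which the bonds change.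

How high is it? The calculation finds a barrier of 11.0 kcal/mol above the complex of the two partners, in electronic energy at B3LYP-D3(BJ)/def2-SVP in the gas phase. Beside it I set a barrier of 14.8 kcal/mol above the complex of the two partners, in electronic energy at ωB97M-V/def2-TZVP//B3LYP-D3(BJ)/def2-SVP in the gas phase.

Do C7-C6 and O1-C9 change together or one after the other? Along the path C7-C6 changes before O1-C9.

Where does each bond reach the midpoint of its change? C7-C6 reaches half of its change at 34% of the stretch of the path in which the bonds change. O1-C9 reaches half of its change at 61% of that stretch. The path runs in one stage.

Now I look at C7-C6 and O1-C9 along the way. At 51% of the stretch of the path in which the bonds change, the electronic energy at B3LYP-D3(BJ)/def2-SVP in the gas phase is 4.3 kcal/mol below the complex of the two partners, with C7-C6 at 1.76 Å (bond order 0.79), O1-C9 at 2.35 Å (0.37).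

Then the same two bonds once more, with O1-C9 as my main concern. At 97% of that stretch the energy is -36.7 kcal/mol, with C7-C6 at 1.53 Å (bond order 0.98), O1-C9 at 1.64 Å (0.78).

The path goes on beyond the point at 97% of that stretch: the energy there is still 6.2 kcal/mol above the minimum at the product end of the path. The step comes out with a -42.9 kcal/mol reaction energy between the minima at the two ends of the path, in electronic energy at B3LYP-D3(BJ)/def2-SVP in the gas phase. This step's reaction energy is better taken from ωB97M-V/def2-TZVP, which on the same geometries gives -53.4 kcal/mol.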